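Let us begin with what the forecaster could see: two structures on the board, the bonds marked as changing, the level, the medium and the question asked. What it could not see is any number from the calculation, neither an energy nor a length nor an orbital. So we put up the same drawing and stand where it stood: `COC(=O)[C:3]#[N+:1][N-:2]C.c1ccc([C:6]#[CH:4])nc1>>COC(=O)[c:3]1[n:1][n:2](C)[c:6](-c2ccccn2)[cH:4]1`.

The step drawn here, read from left to right, is a 1,3-dipolar cycloaddition of a nitrile imine to an alkyne. Partner A is `C[N-:2][N+:1]#[C:3]C(=O)OC`, which bears N1, N2 and C3, and partner B is `[CH:4]#[C:6]c1ccccn1`, which bears C4 and C6.

Let us walk along the drawing slowly. In partner A, C3 bears the ester group and is triple-bonded to N1, which has the formal positive charge; N1 is joined to N2, which has the formal negative charge and a methyl group. In partner B, the triple bond runs from C4, which bears a hydrogen, to C6, which bears the pyridine ring. Two bonds form, C3-C4 and N2-C6, and with them a five-membered ring closes from N1, N2, C3, C4 and C6.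

What can a chemist make of this with nothing but the drawing? The ester group on C3 should withdraw electron density and make that carbon the most electrophilic site of the dipole. The forecaster argued that C4 would be the least shielded end of the alkyne and would carry the larger share of its donor character. The strongest interaction should therefore lie between C3 and C4. The forecaster expected N2-C6 to stay long at the saddle point, and it reasoned that the pyridine ring on C6 would spread the developing charge at that end. The forecaster judged both partners somewhat electron-poor and expected only a moderate orbital match. Joining two molecules should also carry an entropic cost once the barrier is counted as a free energy. The forecaster inferred its figure for the barrier from those two points. A strongly exergonic closure should place the saddle point on the early side, with both forming bonds still long.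

Those are the expectations on the board, and now we turn to the calculation. It locates a saddle point with a single imaginary frequency of 316i cm-1. C3-C4 makes up 79% of the stretching of the two forming bonds in the imaginary mode, and N2-C6 makes up 21% of the stretching of the two forming bonds in the imaginary mode.

Let us take the two gaps one at a time, starting at the ester end. We write a C3-C4 distance of 1.41 Å at the product end of the path next to a C3-C4 distance of 2.27 Å at the transition state. The forecast of 2.20 Å for C3-C4 turned out 0.07 Å too short, which counts as a hit. Then we cross to the pyridine end, where the optimised path has an N2-C6 distance of 1.38 Å at the product end of the path and an N2-C6 distance of 2.61 Å at the transition state. The forecast of 2.55 Å for N2-C6 turned out 0.06 Å too short, which counts as a hit.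

Now we turn from distances to electrons. Bond orders are Wiberg bond orders in the IAO basis, at B3LYP-D3(BJ)/def2-SVP. The saddle point carries C3-C4 with a bond order of 0.23 at the transition state and N2-C6 with a bond order of 0.12. Of the bonds already present, we note N1-N2 with a bond order of 1.57, C3-N1 with a bond order of 1.98 and C4-C6 with a bond order of 2.61. C3-C4 has covered 17% of the way to its product bond order, and N2-C6 has covered 9% of the way to its product bond order. On average the two forming bonds stand at 13% of their change in bond order, with a synchronicity of 0.72 at the transition state. On the place of the saddle point along the path, the blind forecast that the transition state would be early holds: the saddle point is early. Along the path the bonds change in one stage.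

Next we look at the partners as separate molecules. Across the pair of them, the gap from the HOMO of partner B to the LUMO of partner A at B3LYP-D3(BJ)/def2-SVP, 5.6 eV, is larger than the gap from the HOMO of partner A to the LUMO of partner B at B3LYP-D3(BJ)/def2-SVP, 5.1 eV.

Before we write any energy on the board, we fix its terms: unless something else is named, barriers are counted from the separated molecules and given in free energy (harmonic, 1 M), in the gas phase, at ωB97M-V/def2-TZVP//B3LYP-D3(BJ)/def2-SVP. Bending the partners into shape has its price, and the electronic distortion energy of partner A at B3LYP-D3(BJ)/def2-SVP in the gas phase, 9.6 kcal/mol, is larger than that of partner B, 3.3 kcal/mol. Against that price stands an electronic interaction energy of -12.2 kcal/mol between the two distorted partners at the transition state at B3LYP-D3(BJ)/def2-SVP in the gas phase. The product side of the step carries a reaction energy that comes to -100.7 kcal/mol between the separate, relaxed molecules of the two sides, in free energy (harmonic, 1 M) at ωB97M-V/def2-TZVP//B3LYP-D3(BJ)/def2-SVP in the gas phase.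

That leaves the height of the saddle point itself. One set of structures, the saddle point and the minima on both sides as optimised at B3LYP-D3(BJ)/def2-SVP, gives a barrier in free energy (harmonic, 1 M) above the separated molecules in the gas phase of 11.6 kcal/mol at B3LYP-D3(BJ)/def2-SVP, 18.1 kcal/mol at B3LYP/6-31G(d), 11.0 kcal/mol at B3LYP-D3(BJ)/6-31G(d), 17.0 kcal/mol at M06-2X/6-311+G(d,p) and 17.3 kcal/mol at ωB97M-V/def2-TZVP. The blind forecast of 23.0 kcal/mol for the barrier in free energy (harmonic, 1 M) above the separated molecules at ωB97M-V/def2-TZVP//B3LYP-D3(BJ)/def2-SVP in the gas phase turned out 5.7 kcal/mol too high.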